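Question: follow the reaction `C/[N+:6]([CH2-:1])=[CH:8]/c1ccccc1.C[C:3]#[C:7]Br>>C[N:6]1[CH2:1][C:7](Br)=[C:3](C)[C@H:8]1c1ccccc1` along its path, and state the height of its barrier and the place of its transition state.

Two bonds have to be made, C8-C3 and C1-C7, and none of the drawn bonds breaks outright. C8-N6 drops to a single bond. C3-C7 is a triple bond on the left and is drawn as a double bond on the right.

Now the atoms. In the first partner, N6 carries a methyl group and the formal positive charge. It stands between C1, a methylene end with the formal negative charge, and C8, which bears the phenyl group and one hydrogen. The unit C1, N6, C8 therefore offers two carbon ends, one on each side of the nitrogen. In the second partner, C3 bears a methyl group and C7 bears the bromine. C1 is joined to C7 and C8 to C3, so a ring closes. As drawn, it holds five atoms: N6, C1, C7, C3 and C8. The methyl group stays on N6, the phenyl group on C8, the bromine on C7 and the other methyl group on C3. The formal charges on N6 and C1 are gone from the drawn product, and C8 has become a stereocentre.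

The step drawn here, read from left to right, is a 1,3-dipolar cycloaddition of an azomethine ylide to an alkyne.

Two conventions apply to everything that comes next. Here the level is B3LYP-D3(BJ)/def2-SVP in the gas phase, energies are told in electronic energy and a barrier is measured from the complex of the two partners, save where something else is named. Bond orders are Wiberg bond orders in the IAO basis and charges are IAO charges. Along the path the bonds change in one stage.

Where does the transition state lie? The transition state comes at 23% of the stretch of the path in which the bonds change.

How high is the barrier? The calculation gives a barrier that comes to 7.0 kcal/mol above the complex of the two partners, in electronic energy at B3LYP-D3(BJ)/def2-SVP in the gas phase. Beside it stands a barrier that comes to 8.5 kcal/mol above the complex of the two partners, in electronic energy at ωB97M-V/def2-TZVP//B3LYP-D3(BJ)/def2-SVP in the gas phase.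

How far have the two forming bonds come at the transition state? The two forming bonds have made 18% of their change in bond order at the transition state, on average: by that measure (under 40% early, over 60% late) it is early; where it lies on the way, in per cent of the stretch, is another measure.

The atoms to watch on the path are C8 and C3 on one side, C1 and C7 on the other. 24% of the way along the stretch of the path in which the bonds change, the electronic energy at B3LYP-D3(BJ)/def2-SVP in the gas phase lies 7.1 kcal/mol above the complex of the two partners; C8-C3 measures 2.69 Å (bond order 0.15), C1-C7 measures 2.37 Å (0.24).

The same pairs, C8 with C3 and C1 with C7, are the ones to read again. 98% of the way along that stretch, the energy lies at -56.1 kcal/mol; C8-C3 measures 1.68 Å (bond order 0.88), C1-C7 measures 1.53 Å (0.99). At 98% of that stretch the path is not yet at its end: the energy there lies 23.8 kcal/mol above the minimum at the product end of the path. The step as drawn has a -79.9 kcal/mol reaction energy between the minima at the two ends of the path, in electronic energy at B3LYP-D3(BJ)/def2-SVP in the gas phase.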